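Exam question: follow the step `C[O:5][C:3][CH2:4]c1cccc(C#N)c1>>C[O:5]/[CH:3]=[CH:4]\c1cccc(C#N)c1` along its path from the reactant end to the product end, and state where its transition state lies and how high its barrier stands.

Answer: begin with the groups on the reacting atoms. In the structure on the left, C3 carries two bonds: one to O5, the oxygen of a methoxy group, and one to C4. C3 bears no hydrogen there. Its neighbour C4 is a methylene carbon: it holds H4, a second hydrogen and a benzene ring, and that ring carries a cyano group in the meta position. In the structure on the right, the former H4 stands on C3, the second hydrogen and the ring stand on C4, and the methoxy group is still bonded to C3 through O5. Counted per carbon, C3 and C4 each have one hydrogen on the right. The ring and its cyano group keep every drawn bond. Comparing the two sides gives the drawn changes: H4-C3 forms and H4-C4 breaks, one bond of each kind. In the same step C4-C3 rises to a double bond. As drawn, from left to right, this step is a 1,2-shift of hydrogen in a singlet carbene.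

Two conventions apply from here on. What follows is electronic energy at B3LYP-D3(BJ)/def2-SVP in the gas phase, with each barrier counted from the minimum at the reactant end of the path, wherever nothing else is named. The bond orders are of Wiberg's kind, in the IAO basis and the charges are IAO charges.

The atom to follow is H4, which moves from C4 to C3, and the bonds to read are H4-C3 and H4-C4. Once 8% of the stretch of the path in which the bonds change lies behind, the electronic energy at B3LYP-D3(BJ)/def2-SVP in the gas phase has come to 7.2 kcal/mol above the minimum at the reactant end of the path; H4-C3 measures 1.81 Å (bond order 0.07), H4-C4 measures 1.12 Å (0.85). Next comes the same atom H4 again, with its bonds to C3 and C4. Once 51% of that stretch lies behind, the energy has come to 23.3 kcal/mol; H4-C3 measures 1.35 Å (bond order 0.39), H4-C4 measures 1.30 Å (0.51).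

Where does the transition state lie? The transition state is reached at 54% of the stretch of the path in which the bonds change. And how does it stand in bond order? At the transition state the two forming and breaking bonds stand, on average, at 48% of their change in bond order; under 40% counts as early and over 60% as late, so it is central; the per cent of the stretch measures something else, the place on the way. How high is the barrier? The calculation gives a 23.6 kcal/mol barrier at B3LYP-D3(BJ)/def2-SVP in the gas phase, in electronic energy, above the minimum at the reactant end of the path, and next to it stands a 25.3 kcal/mol barrier at ωB97M-V/def2-TZVP//B3LYP-D3(BJ)/def2-SVP in the gas phase, in electronic energy, above the minimum at the reactant end of the path. The path has a single stage.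

The point at 51% of the stretch of the path in which the bonds change is not the path's end: its energy stands 73.9 kcal/mol above the minimum at the product end of the path. For the whole step the calculation finds a -50.6 kcal/mol reaction energy at B3LYP-D3(BJ)/def2-SVP in the gas phase, in electronic energy, between the minima at the two ends of the path.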